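Question: for `[H]/N=[C:2](\N)[C:6](=O)[CH3:5]>>O=[C:6]=[CH2:5].[H]/N=[CH:2]\N`, how high is the barrier, how long are the breaking bonds at the saddle point, and where does the transition state stand between the two sides?

The forecaster thought at once of a methyl ketone that gives up ketene by a hydrogen shift across the breaking carbon-carbon bond. What the drawn structures show is this. In the reactant `[H]/N=[C:2](\N)[C:6](=O)[CH3:5]`, C2 carries an imino and an amino nitrogen and is bonded to the carbonyl carbon C6, which in turn bears the methyl carbon C5 with H5. In the products `O=[C:6]=[CH2:5]` and `[H]/N=[CH:2]\N`, the former H5 sits on C2. C2-H5 forms, C5-H5 breaks, C2-C6 breaks, and C5-C6 rises to a double bond. The reacting atoms C2, C6, C5 and H5 form a ring of four atoms at the transition state.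

The forecaster reasoned that a four-centre elimination has poor orbital overlap, so that its barrier should be high. It reasoned further that the two nitrogen groups on C2 could stabilise charge while the acyl fragment departs. That should bring the barrier somewhat below the one expected for a plain alkyl ketone, and the forecaster concluded on a value toward the lower part of its range.

On the geometry, the forecaster pictured an acyl fragment that has to draw away from C2 before H5 could bridge the gap. C2-C6 was therefore expected to be strongly stretched beyond an ordinary single bond. The forecaster expected C5-H5 to be stretched by a smaller amount, with the hydrogen only being handed over. The forecaster judged from the energy cost it assumed and from the large extension of C2-C6 that the transition state would be late.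

The RGD1 data set gives the saddle point and the energies: electronic energies at B3LYP-D3/TZVP in the gas phase, each side as the set optimised it, each molecule on its own. Ours, on the set's geometries, are the bond orders (Wiberg, IAO basis) and the IAO charges, at B3LYP-D3(BJ)/def2-SVP. The set assigned the saddle point to this reaction with a trained classifier, and it reports no path followed from it at a DFT level.

The geometry comes first. The optimised saddle point has C2-C6 at 1.87 Å at the transition state. On this carbon-carbon distance: the forecast of 2.10 Å for C2-C6 was 0.23 Å too long. The bond from the methyl carbon to the migrating hydrogen appears as C5-H5 at 1.64 Å. The forecast of 1.35 Å for C5-H5 was 0.29 Å too short. On the other side of the hydrogen the ring closes with C2-H5 at 1.47 Å, and C5-H5 at the transition state, 1.64 Å, is longer than C2-H5, 1.47 Å.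

The bond orders describe the same picture in another measure. The calculation finds C2-C6 with a bond order of 0.48 at the transition state and C5-H5 with a bond order of 0.24. The new bond to hydrogen shows up as C2-H5 with a bond order of 0.28, and the bond that becomes the ketene double bond as C5-C6 with a bond order of 1.40.

How far has each bond come between reactant and products? For the two breaking bonds: C5-H5 stands at 75% of its change in bond order, and C2-C6 stands at 49% of its change in bond order. For the forming one: C2-H5 stands at 31% of its change in bond order. Set against the new bond, C5-H5 is further along than C2-H5 at the transition state, and at the transition state, C2-C6 is further along than C2-H5. Over the whole set, the three forming and breaking bonds have made 52% of their change in bond order on average at the transition state. As to where the saddle point stands between the two sides, the blind forecast that the transition state would be late does not hold: this is a central transition state.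

Now the energies. The fragmentation into ketene and formamidine comes with a reaction energy of 30.0 kcal/mol. The way back has a 55.5 kcal/mol reverse barrier above the separate products. In the forward direction the computed result is a barrier of 85.5 kcal/mol above the reactant. On that height, the blind forecast of 80.0 kcal/mol for the barrier was 5.5 kcal/mol too low.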